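At the reactant end of the path there are two partners, and every bond stands as drawn. The step, with its labels, is `CC(=O)[C:9]#[N+:3][N-:2]C.CC[C:4]#[CH:5]>>CC[c:4]1[c:9](C(C)=O)[n:3][n:2](C)[cH:5]1`. The step drawn here, read from left to right, is a 1,3-dipolar cycloaddition of a nitrile imine to an alkyne.

Take the molecule with the two nitrogens. C9 carries the acetyl group and is joined by a triple bond to N3. N3 bears the formal plus charge and is joined in turn to N2, which bears the formal minus charge and a methyl group. So the chain that reacts runs C9, N3, N2, three atoms in a row. Now the other molecule, a terminal alkyne: C4 carries the ethyl group, C5 carries a single hydrogen, and a triple bond joins the two.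

On the right side the two molecules have become one. No atom is lost and none is gained. Two bonds form, C9-C4 and N2-C5. The product holds a five-membered ring with two neighbouring nitrogens. Walking round it by the labels, C9 is bonded to N3, N3 to N2, N2 to C5, C5 to C4, and C4 back to C9. Each group stays on its atom: acetyl on C9, methyl on N2, ethyl on C4, hydrogen on C5. So the ethyl group ends up next to the acetyl group.

Planning this ring closure, I want numbers for the climb and for the state of the new bonds at its top. In what comes, energies are given in electronic energy at B3LYP-D3(BJ)/def2-SVP in the gas phase and a barrier is counted from the complex of the two partners, unless something else is named. Throughout, by bond order is meant the Wiberg bond order in the IAO basis, by charge the IAO charge.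

How high is the barrier? The calculation finds a 10.7 kcal/mol barrier above the complex of the two partners, in electronic energy at B3LYP-D3(BJ)/def2-SVP in the gas phase. Beside it stands a 12.8 kcal/mol barrier above the complex of the two partners, in electronic energy at ωB97M-V/def2-TZVP//B3LYP-D3(BJ)/def2-SVP in the gas phase.

Where on the path does the transition state lie? 21% of the stretch of the path in which the bonds change lies before the transition state.

How far have the two forming bonds come at that spot? At the transition state the two forming bonds stand, on average, at 15% of their change in bond order; under 40% counts as early and over 60% as late, so it is early; the per cent of the stretch measures something else, the place on the way.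

The path runs in one stage.

The atoms to look at are C9 and C4, and N2 and C5. The point at 26% of the stretch of the path in which the bonds change has an electronic energy at B3LYP-D3(BJ)/def2-SVP in the gas phase of 10.4 kcal/mol above the complex of the two partners, with 2.26 Å for C9-C4 (bond order 0.28), 2.42 Å for N2-C5 (0.21).

Staying with C9-C4 and N2-C5, the point at 98% of that stretch has an energy of -79.2 kcal/mol, with 1.47 Å for C9-C4 (bond order 1.21), 1.48 Å for N2-C5 (1.15).

The path goes on beyond the point at 98% of that stretch: the energy there is still 27.8 kcal/mol above the minimum at the product end of the path. The calculation gives a reaction energy that comes to -107.0 kcal/mol between the minima at the two ends of the path, in electronic energy at B3LYP-D3(BJ)/def2-SVP in the gas phase.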